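A: `C[c:12]1[n:8][c:2](C)[n:3](O)[cH:4]1>>C[C:12]1(/[CH:4]=[N:3]/O)[N:8]=[C:2]1C` is the first reaction and `c1c[n:5][cH:6]cn1>>C1=C[NH:5][C+:6]=C[N-]1` is the second reaction. Of the ring contraction of a hydroxy-substituted imidazole to an azirine and the shift of a hydrogen from carbon to nitrogen in pyrazine, which has the higher barrier in electronic energy, and where do the two stand relative to each other in free energy?

B: Start with the ring of the first reaction and say which atom bears the hydroxy group.

A: The reactant `C[c:12]1[cH:4][n:3](O)[c:2](C)[n:8]1` is an imidazole, a five-membered ring of three carbons and two nitrogens. Going round it, C12 is bonded to N8, N8 to C2, C2 to N3, N3 to C4, and C4 back to C12. N3 bears the hydroxy group. C12 and C2 each bear a methyl group, C4 bears a hydrogen, and N8 has its two ring bonds and nothing else.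

B: C2 is bonded to both nitrogens. Name the bonds at C2 that change.

A: N3-C2 breaks, and the imidazole ring opens there. C2-C12 forms. N8 is bonded to both of these carbons, and C12, N8 and C2 make up a ring of their own. The ring of the product is three-membered, an azirine.

B: The other bonds around C12 and C4 are drawn differently on the two sides. Go through them.

A: C12-C4 drops to a single bond and C12-N8 drops to a single bond. N3-C4 rises to a double bond and C2-N8 rises to a double bond. In the product `C[C:12]1(/[CH:4]=[N:3]/O)[N:8]=[C:2]1C` C12 is a carbon with four single bonds: to its methyl group, to C4, to N8 and to C2. C4, N3 and the hydroxy group now form an oxime side chain, joined to the azirine at C12. C2 keeps its methyl group and is double-bonded to N8 inside the small ring. New at the end are the azirine ring and the open-chain oxime. Gone is the imidazole ring.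

B: Now the pyrazine. Say where H6 begins.

A: The second reaction starts from `c1c[n:5][cH:6]cn1`, pyrazine, a six-membered ring of four carbons and two nitrogens, with two carbons between the nitrogens on either way round. Each carbon bears one hydrogen, and the ring carries no other group. H6 is on C6, and C6 is bonded to N5. C6-H6 breaks and N5-H6 forms: H6 moves over to the neighbouring ring atom.

B: The product is drawn with formal charges. Place them, starting at C6.

A: In `C1=C[NH:5][C+:6]=C[N-]1` C6 has its two ring bonds, bears no hydrogen and is drawn with a positive formal charge. N5 bears the former H6. The negative formal charge is drawn on the other nitrogen, the unlabelled one. The six ring atoms stay joined in the same sequence, and the three remaining ring hydrogens stay on their carbons.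

B: Which features, ring by ring and group by group, do the two drawings share?

A: Each reactant is a ring that holds two nitrogens, and each product is an isomer of its reactant. In each reaction one bond forms and one bond breaks. Beyond these points the drawings part in many places. One ring has five members and carries two methyl groups and a hydroxy group, while the other has six members and carries hydrogens alone. The imidazole skeleton is rebuilt into a three-membered ring with a side chain, while the pyrazine skeleton is kept. Formal charges appear in the pyrazine product and in none of the other three structures. The bonds made and broken in the imidazole join carbon to carbon and carbon to nitrogen, and those in the pyrazine both end at a hydrogen. Read off the drawings, in the second reaction a hydrogen is among the atoms whose bonds form or break, in the first reaction none is; both start from one molecule and end as one.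

B: Take the imidazole with its hydroxy group, then the pyrazine.

A: All barriers here stand at ωB97M-V/def2-TZVP on geometries from B3LYP-D3(BJ)/def2-SVP in the gas phase; each barrier is counted from the minimum at the reactant end of the path. A frequency calculation at B3LYP-D3(BJ)/def2-SVP gives the zero-point and thermal terms; the temperature is 298.15 K. The first reaction's barrier in kcal/mol: electronic energy 88.9; with zero-point energy 85.5; enthalpy 85.8; free energy (harmonic, 1 atm) 84.9; free energy (low modes after Grimme, 1 M) 85.1. The barrier of the second reaction, kind by kind, in kcal/mol: 90.0 (electronic energy), 85.6 (with zero-point energy), 85.9 (enthalpy), 84.6 (free energy, harmonic, 1 atm), 84.6 (free energy, low modes after Grimme, 1 M). From 1 atm to 1 M neither free-energy barrier moves: in each reaction one species becomes one saddle point. The low modes' treatment after Grimme moves the first reaction's barrier by +0.2 and the second's by 0.0 kcal/mol in the last step, apart from the standard state.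

B: In the imidazole every hydrogen stays where it is: on the methyl groups, on C4 and on the hydroxy group.

A: For the ring contraction of the imidazole, -3.4 kcal/mol is the first reaction's zero-point step; the 5,257 reactions from one molecule with no hydrogen among the atoms whose bonds form or break have a median of -1.9, with the first tenth at -3.3 and the last at -0.8 kcal/mol: it lies below the first. The pyrazine passes H6 from C6 to N5, and among the 624 reactions from one molecule, where a hydrogen goes from carbon to nitrogen, the zero-point step has a median of -3.9 and its first and last tenth at -4.9 and -3.1 kcal/mol: the second reaction's, -4.4 kcal/mol, lies between these two tenths.

B: Put the closure of the azirine ring next to the hydrogen shift.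

A: With the ring contraction beside the hydrogen shift, adding zero-point energy moves the second reaction's barrier by -4.4 and the first reaction's by -3.4 kcal/mol: the second reaction's step is the lower by 1.0 kcal/mol.

B: Count the bonds to hydrogen off the drawings, methyl groups included.

A: The imidazole carries eight bonds to hydrogen: six in the two methyl groups, one on C4 and one in the hydroxy group. The pyrazine carries four, one on each ring carbon, among them C6-H6, which breaks. In the calculation, above 2,500 cm-1 the first reaction has eight modes in the reactant and eight at the saddle point, the second four and three; in both the first count equals the number of bonds to hydrogen atoms; the second reaction has one such mode fewer at its saddle point and one bond to hydrogen that breaks, C6-H6; the first reaction has none fewer and none that breaks.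

B: C6-H6 breaks in the pyrazine; keep it in view.

A: Eight bonds to hydrogen in the imidazole, four in the pyrazine: of the two zero-point steps the modes above 2,500 cm-1 give -0.2 in the first reaction and -4.5 kcal/mol in the second, 4.3 kcal/mol apart, the lower in the second reaction; all other modes together give -3.2 in the first and +0.1 kcal/mol in the second. Our pair puts a ring contraction beside a hydrogen shift, and the zero-point step is the lower where a hydrogen is among the atoms whose bonds form or break, as in 79 of 100 pairs of this kind. The modes above 2,500 cm-1 are the stretches of the bonds to hydrogen; in the second reaction the hydrogen whose bond breaks has no such stretch at the saddle point, and that stretch's zero-point energy comes off the barrier.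

B: Bring the hydroxy-bearing imidazole and the pyrazine back side by side.

A: For the imidazole and the pyrazine, in electronic energy the second reaction's barrier is the higher by 1.1 kcal/mol; in free energy (low modes after Grimme, 1 M) the two lie within 1.0 kcal/mol of each other: the gap has closed to within that mark.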